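We start with what stands on the board: `N#CC[N:9]=[N+:4]=[N-:2].CN(C)/[CH:7]=[CH:5]/C#N>>CN(C)[C@H:7]1[N:2]=[N:4][N:9](CC#N)[C@@H:5]1C#N`. Partner A is `N#CC[N:9]=[N+:4]=[N-:2]`, which bears N2, N4 and N9, and partner B is `CN(C)/[CH:7]=[CH:5]/C#N`, which bears C5 and C7. On partner B, a double bond joins C5 and C7, C7 carries the dimethylamino group and C5 carries the cyano group. On partner A, N9 carries the cyanomethyl group, while N2 is the bare end of the azide chain. The step drawn here, read from left to right, is a 1,3-dipolar cycloaddition of an azide to an alkene. We see two bonds form, N9-C5 and N2-C7, and the new ring of the product holds five atoms: C5, C7, N2, N4 and N9. C5-C7 drops to a single bond, and N9-N4 drops to a single bond.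

What would we look for from these structures alone? From the structures one would expect the dimethylamino group to push electron density through the double bond onto C5. The forecaster reasoned that C5 would then be the nucleophilic carbon. The forecaster mistook N9 for the more electrophilic end, which in an azide is the terminal nitrogen, here N2. C7 should carry partial positive character, and, on that mistaken view of the azide, N2 would be the less electrophilic end. The forecaster concluded that N9-C5 would be further along than N2-C7 at the transition state. It expected N9-C5 to be clearly the shorter of the two, with N2-C7 long. The polarized alkene should ease the barrier by narrowing the frontier orbital gap. The forecaster reasoned that the cyanomethyl group would make the azide somewhat more electrophilic. The complex of the two partners would add some stabilization to be paid back.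

Now let us go to the saddle point. The optimised structure has a single imaginary frequency of 437i cm-1, and the path runs in one stage. Its two new contacts are 2.01 Å for N9-C5 and 2.12 Å for N2-C7 at the transition state. The forecast of 2.02 Å for N9-C5 proved 0.01 Å too long, which counts as a hit. For the contact at C7, the forecast of 2.50 Å for N2-C7 proved 0.38 Å too long.

How far has each bond come? Before we answer, a word on terms: bond orders are Wiberg bond orders in the IAO basis and charges are IAO charges, at B3LYP-D3(BJ)/def2-SVP. N9-C5 has made 43% of its change in bond order at the transition state, and N2-C7 has made 40% of its change in bond order. Comparing the two, the blind forecast that N9-C5 would be further along than N2-C7 at the transition state does not hold: at the transition state, N9-C5 and N2-C7 are about equally far along. In the azide chain and the alkene we find N9-N4 with a bond order of 1.34 at the transition state and C5-C7 with a bond order of 1.28. The transition state is central.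

Which partner gives electrons? Partner B has given up 0.14 e of charge at the transition state, and partner A has taken up 0.14 e of charge at the transition state.

Next comes the climb, and here energies are given in electronic energy at ωB97M-V/def2-TZVP//B3LYP-D3(BJ)/def2-SVP in the gas phase and a barrier is counted from the complex of the two partners, unless something else is named. The calculation gives a barrier of 33.4 kcal/mol in electronic energy above the complex of the two partners at ωB97M-V/def2-TZVP//B3LYP-D3(BJ)/def2-SVP in the gas phase. The blind forecast of 16.0 kcal/mol for the barrier in electronic energy above the complex of the two partners at ωB97M-V/def2-TZVP//B3LYP-D3(BJ)/def2-SVP in the gas phase proved 17.4 kcal/mol too low.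

What does it cost to bend each partner into shape? The electronic distortion energy of partner A at B3LYP-D3(BJ)/def2-SVP in the gas phase, 30.1 kcal/mol, is larger than that of partner B, 12.9 kcal/mol. Once bent, the partners meet with an electronic interaction energy of -22.7 kcal/mol between the two distorted partners at the transition state at B3LYP-D3(BJ)/def2-SVP in the gas phase.

And where does the step end? We arrive at a reaction energy of -12.9 kcal/mol in electronic energy between the minima at the two ends of the path at ωB97M-V/def2-TZVP//B3LYP-D3(BJ)/def2-SVP in the gas phase.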